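`C[C:5]([CH:4]=[CH2:8])=[CH2:9].CNC(=O)[CH:2]=[CH2:6]`

You asked: when the group on C5 of this diene is methyl, chloro, fluoro or bromo, how high is the barrier for its addition to the amide partner, and what else changes from member to member?

Start with the bonds. Two new carbon-carbon bonds have to be made: C8-C2 forms at one end of the diene and C9-C6 forms at the other. No bond breaks outright. C8-C4 drops to a single bond, C5-C9 drops to a single bond and C2-C6 drops to a single bond, while C4-C5 rises to a double bond. At the transition state the reacting atoms C2, C8, C4, C5, C9 and C6 form a ring of six atoms. For the methyl member the whole change is `C[C:5]([CH:4]=[CH2:8])=[CH2:9].CNC(=O)[CH:2]=[CH2:6]>>CNC(=O)[C@H:2]1[CH2:8][CH:4]=[C:5](C)[CH2:9][CH2:6]1`.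

Let us read that product, `CNC(=O)[C@H:2]1[CH2:8][CH:4]=[C:5](C)[CH2:9][CH2:6]1`, atom by atom. C2 carries the amide group and is bonded to C8 and C6. C5 carries the methyl group and stands in the new double bond with C4. C9 links C5 to C6, and C8 links C4 to C2.

What differs between the members? The amide partner, `[CH2:6]=[CH:2]C(=O)NC`, is the same in all four, with its carbonyl group on C2. The diene is what varies: `[CH2:8]=[CH:4][C:5](=[CH2:9])C` bears the methyl group, `[CH2:8]=[CH:4][C:5](=[CH2:9])Cl` bears chlorine, `[CH2:8]=[CH:4][C:5](=[CH2:9])F` bears fluorine and `[CH2:8]=[CH:4][C:5](=[CH2:9])Br` bears bromine. In each of them the group stands on C5, an inner atom of the diene. C5 takes no new bond itself. It stands one bond from C9 and two bonds from C8, and those are the two diene atoms that do take a new bond. As drawn, the members fall into two groups: the methyl member has a carbon attached to C5, and the chloro, fluoro and bromo members have a halogen attached there.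

Now for the height of the climb. What follows is electronic energy at ωB97M-V/def2-TZVP on geometries from B3LYP-D3(BJ)/def2-SVP in the gas phase wherever nothing else is named, with each barrier counted from the separated molecules. Each member's transition state is the endo one; the exo paths are not compared here. How do the four members compare? They line up in rising order of the barrier in electronic energy above the separated molecules at ωB97M-V/def2-TZVP//B3LYP-D3(BJ)/def2-SVP in the gas phase: the bromo member, 17.8 kcal/mol, and the methyl member, 17.8 kcal/mol, and the chloro member, 18.0 kcal/mol, about the same; the fluoro member, 19.1 kcal/mol. The spread across the series is a range of 1.3 kcal/mol between the lowest and the highest value of the barrier in electronic energy above the separated molecules at ωB97M-V/def2-TZVP//B3LYP-D3(BJ)/def2-SVP in the gas phase in the series.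

What else changes from member to member? Let us take one quantity at a time, beginning with the energy of the whole reaction. The four members stand in rising order of the reaction energy in electronic energy between the separate, relaxed molecules of the two sides at ωB97M-V/def2-TZVP//B3LYP-D3(BJ)/def2-SVP in the gas phase: the bromo member, -48.7 kcal/mol, and the chloro member, -48.5 kcal/mol, about the same; the fluoro member, -47.3 kcal/mol, and the methyl member, -47.1 kcal/mol, about the same.

Next comes the transition state itself, and for that we need two terms. By bond order is meant the Wiberg bond order in the IAO basis, by charge the IAO charge, at B3LYP-D3(BJ)/def2-SVP. How far has the reaction come at that point? The transition state is early in all four members.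

What do the two new bonds look like there? Begin with the lengths. C8-C2 at the transition state of the methyl member, 2.43 Å, is longer than C9-C6, 2.11 Å, and C9-C6 at the transition state of the chloro member, 2.12 Å, is shorter than C8-C2, 2.43 Å. Turning to the other two members, C9-C6 at the transition state of the fluoro member, 2.13 Å, is shorter than C8-C2, 2.42 Å, and C8-C2 at the transition state of the bromo member, 2.43 Å, is longer than C9-C6, 2.13 Å.

How far has each new bond come in bond order? Take one member from each of the two drawn groups. C8-C2 stands at 27% of its change in bond order at the transition state of the methyl member, and C9-C6 stands at 43% of its change in bond order. For the halogen group, C8-C2 stands at 27% of its change in bond order at the transition state of the fluoro member, and C9-C6 stands at 42% of its change in bond order.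

One more quantity remains, and it belongs to an atom we have already met. C9 is the neighbour of C5 that takes a new bond, which places it right beside the position that varies. What charge does C9 carry at the transition state? The four members stand in rising order of the charge on C9 at the transition state: the fluoro member, -0.30 e; the chloro member, -0.27 e, and the bromo member, -0.26 e, and the methyl member, -0.26 e, about the same.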